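`O[CH:8]=[CH2:4].C[N:6](C)[CH:9](C)[NH2:5]`

The bonds of this step change in a ring of six atoms, H5, N5, C9, N6, C8 and C4, spread over the two molecules of `O[CH:8]=[CH2:4].C[N:6](C)[CH:9](C)[NH2:5]>>[H]/[N:5]=[CH:9]\C.C[N:6](C)[CH:8](O)[CH3:4]`. One molecule, `[CH2:4]=[CH:8]O`, carries a hydroxyl group on C8 and has a carbon-carbon double bond from C8 to the terminal methylene carbon C4. The other, `C[CH:9]([NH2:5])[N:6](C)C`, is built around C9, which bears a methyl group, the amino nitrogen N5 and the dimethylamino nitrogen N6. The hydrogen H5 sits on N5.

Reading the two sides of the reaction against each other, two bonds form, C4-H5 and C8-N6, and two break, H5-N5 and N6-C9. C8-C4 drops to a single bond, and C9-N5 rises to a double bond. The dimethylamino group thus passes from C9 to C8, and H5 passes from N5 to C4. On the right-hand side, N5 and C9 stand in `[H]/N=C\C`, while N6, C8 and C4 stand in `[CH3:4][CH:8](O)[N:6](C)C`, where C4 has become a methyl group.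

Three things are open. How high is the path? Where along it does the transition state lie? And do the four bonds change together, or one after the other?

Barriers are counted from the complex of the two partners; unless something else is named they are given in electronic energy, in the gas phase, at B3LYP-D3(BJ)/def2-SVP. In what comes next, by bond order is meant the Wiberg bond order in the IAO basis, by charge the IAO charge.

On the reactant side of the path, four distances in the ring are the ones to look at: C4-H5 and C8-N6, which are to form, and H5-N5 and N6-C9, which are to break. 2% into the stretch of the path in which the bonds change, the electronic energy at B3LYP-D3(BJ)/def2-SVP in the gas phase stands at 30.1 kcal/mol above the complex of the two partners; C4-H5 is 1.99 Å long (bond order 0.05), C8-N6 is 2.20 Å long (0.13), H5-N5 is 1.02 Å long (0.87), N6-C9 is 1.47 Å long (0.96).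

The next place to look is the top of the climb. The transition state lies at 31% of the stretch of the path in which the bonds change, and judged by how far the bond changes have come, the transition state is central. The same four distances in the ring can now be read at the saddle point. 31% into the stretch of the path in which the bonds change, the electronic energy at B3LYP-D3(BJ)/def2-SVP in the gas phase stands at 62.1 kcal/mol above the complex of the two partners; C4-H5 is 1.32 Å long (bond order 0.54), C8-N6 is 1.81 Å long (0.60), H5-N5 is 1.42 Å long (0.38), N6-C9 is 1.55 Å long (0.86). For the height of this saddle point, the calculation yields a barrier in electronic energy above the complex of the two partners at B3LYP-D3(BJ)/def2-SVP in the gas phase that comes to 62.1 kcal/mol. Next to this comes a barrier in electronic energy above the complex of the two partners at ωB97M-V/def2-TZVP//B3LYP-D3(BJ)/def2-SVP in the gas phase that comes to 62.3 kcal/mol.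

That leaves the sequence of the changes, taken bond by bond. Consider the two new bonds. Along the path C8-N6 and C4-H5 change together. Now consider H5, which passes between N5 and C4. Along the path H5-N5 and C4-H5 change together. The remaining bond is the one that joins N6 to C9. Along the path C8-N6 changes before N6-C9, and along the path N6-C9 lags behind H5-N5. In terms of position on the path, C4-H5 reaches half of its change at 30% of the stretch of the path in which the bonds change, and N6-C9 reaches half of its change at 66% of that stretch. As for the overall form of the profile, the path runs in one stage.

Beyond the saddle point, the ring is read once more, with N6-C9 as the bond to watch. 75% into the stretch of the path in which the bonds change, the electronic energy at B3LYP-D3(BJ)/def2-SVP in the gas phase stands at 35.2 kcal/mol above the complex of the two partners; C4-H5 is 1.10 Å long (bond order 0.89), C8-N6 is 1.53 Å long (0.91), H5-N5 is 1.96 Å long (0.06), N6-C9 is 1.92 Å long (0.34). The point at 75% of that stretch is not the path's end: its energy stands 30.0 kcal/mol above the minimum at the product end of the path. The calculation gives a 5.2 kcal/mol reaction energy in electronic energy between the minima at the two ends of the path at B3LYP-D3(BJ)/def2-SVP in the gas phase.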